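`FC(F)(F)C(F)(F)[C:2](CCC/[CH:7]=[CH:6]/[CH:9]=[CH2:5])=[CH2:8]`

Look at C2, everyone. It carries the pentafluoroethyl group and a double bond to the methylene end C8, and from it runs a chain of three methylene groups. Where does that chain lead? To C7, which bears one hydrogen and opens a diene: C7 and C6 are joined by a double bond, C6 and C9 by a single bond, and C9 and C5 by a double bond, with C5 as a second methylene end. So you have a diene and an alkene in one molecule, joined by a tether of three carbons. Notice where the groups stand: the fluorinated group is attached to an alkene carbon, the tether links C2 to the diene end C7, and C6, C9, C5 and C8 carry hydrogen alone. Here is the reaction as drawn: `FC(F)(F)C(F)(F)[C:2](CCC/[CH:7]=[CH:6]/[CH:9]=[CH2:5])=[CH2:8]>>FC(F)(F)C(F)(F)[C@:2]12CCC[C@@H:7]1[CH:6]=[CH:9][CH2:5][CH2:8]2`.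

Now read the right-hand side. Which atoms have found new partners? C5 is now bonded to C8, and C7 to C2, so two bonds form and none breaks. That is an intramolecular Diels-Alder reaction. Follow the new ring round: C2, C8, C5, C9, C6, C7 and back to C2, six atoms, with the one remaining double bond between C6 and C9. What becomes of the tether? With C2 and C7 it closes a five-membered ring, fused to the six-membered one along the C7-C2 bond. You end up with a bicyclic product in which C2 has four carbon neighbours and keeps the pentafluoroethyl group, and C7 keeps its hydrogen. Both are drawn as stereocentres. How high is the barrier on the way there?

Each number in a solvent rests on single points at the gas-phase geometries, in electronic energy at B3LYP-D3(BJ)/def2-SVP, and is set against the gas phase; the barrier is counted from the minimum at the reactant end of the path; up to 0.5 kcal/mol counts as about the same. For this ring closure the calculation finds a barrier of 18.8 kcal/mol in the gas phase. The conductor-like model raises the barrier by 0.5 kcal/mol in acetonitrile and raises it by 0.3 kcal/mol in toluene: both count as about the same as in the gas phase. SMD lowers the barrier by 0.1 kcal/mol in acetonitrile and lowers it by 0.2 kcal/mol in toluene: both count as about the same as in the gas phase. Between the conductor-like model and SMD the barrier differs most for acetonitrile: by 0.6 kcal/mol, SMD's being the lower. By charge is meant the IAO charge. As drawn, the labelled atoms are the diene carbons C5, C9, C6 and C7 and the alkene carbons C2 and C8: C5-C8 and C7-C2 form, C9-C6 rises to a double bond, and C5-C9, C6-C7 and C8-C2 each drop to a single bond. Signs aside, the labelled atoms bear about as much charge at the transition state as at the reactant end of the path. In every 100 steps computed alike whose labelled atoms bear about as much charge, signs aside, at the transition state, acetonitrile in the conductor-like model lowers the barrier in 46, raises it in 18 and leaves it about the same in 36: this step belongs to the 36 with about the same barrier; in SMD acetonitrile leaves this step's barrier about the same.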